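`C[C:9](=O)[O:3]/[CH:4]=[C:8](/Oc1ccccc1)[C:2](C)=[O:1]`

The acetyl carbon C9 sits on O3 in the reactant. O3 is attached to C4, a CH carbon double-bonded to C8. C8 carries a phenoxy group and is also joined to C2, and C2 bears a methyl group and the carbonyl oxygen O1. So the chain O3, C4, C8, C2, O1 runs from the oxygen that holds the acetyl group to the oxygen that could take it.

The reaction as drawn is `C[C:9](=O)[O:3]/[CH:4]=[C:8](/Oc1ccccc1)[C:2](C)=[O:1]>>C[C:9](=O)[O:1]/[C:2](C)=[C:8](/Oc1ccccc1)[CH:4]=[O:3]`.

As drawn, from left to right, this step is a 1,5-shift of an acyl group between the two oxygens of an enol ester of a 1,3-dicarbonyl compound.

O1-C9 forms and O3-C9 breaks. In the drawing, C2-C8 rises to a double bond and C4-O3 rises to a double bond. O1-C2 drops to a single bond, and C8-C4 drops to a single bond too.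

The forecaster pictured C9 going roughly tetrahedral while bound partly to both O3 and O1. It reasoned that building such a centre from a planar ester should cost a fair amount. It judged the step against the usual run of uncatalysed intramolecular acyl transfers. The methyl group on C2 was thought to hinder the receiving end. The forecaster mistakenly argued that the phenoxy group on C8 should feed electron density to O1 and help it attack C9, though that group's lone pair in fact feeds C4, not O1. It concluded that the barrier should land somewhat below the usual value.

For the overall energy, the forecaster reasoned that the tetrasubstituted alkene should stabilise the product. It thought that trading a conjugated ketone carbonyl for a conjugated aldehyde carbonyl should cost more. The two effects were expected to nearly cancel, and the carbonyl preference should leave the step mildly uphill.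

Turning to the energies, the level is ωB97M-V/def2-TZVP//B3LYP-D3(BJ)/def2-SVP in the gas phase and the energies are given in electronic energy, unless something else is named; a barrier is counted from the reactant at its lowest located minimum.

The calculation finds a barrier in electronic energy above the reactant at its lowest located minimum at ωB97M-V/def2-TZVP//B3LYP-D3(BJ)/def2-SVP in the gas phase that comes to 17.2 kcal/mol.

The blind forecast of 28.0 kcal/mol for the barrier in electronic energy above the reactant at its lowest located minimum at ωB97M-V/def2-TZVP//B3LYP-D3(BJ)/def2-SVP in the gas phase came out 10.8 kcal/mol too high.

Now up the ladder of energy kinds. Next comes a barrier in electronic energy with zero-point energy above the reactant at its lowest located minimum at ωB97M-V/def2-TZVP//B3LYP-D3(BJ)/def2-SVP in the gas phase that comes to 16.6 kcal/mol.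

Enthalpy brings a barrier in enthalpy above the reactant at its lowest located minimum at ωB97M-V/def2-TZVP//B3LYP-D3(BJ)/def2-SVP in the gas phase that comes to 16.2 kcal/mol.

The harmonic free energy gives a barrier in free energy (harmonic, 1 atm) above the reactant at its lowest located minimum at ωB97M-V/def2-TZVP//B3LYP-D3(BJ)/def2-SVP in the gas phase that comes to 17.5 kcal/mol.

Its partner at the other standard state is a barrier in free energy (harmonic, 1 M) above the reactant at its lowest located minimum at ωB97M-V/def2-TZVP//B3LYP-D3(BJ)/def2-SVP in the gas phase that comes to 17.5 kcal/mol.

The treatment of low modes after Grimme places each vibration's entropy between that of a harmonic oscillator and that of a free rotor, closer to the rotor the softer the vibration, while zero-point energy and enthalpy stay harmonic.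

With that treatment the saddle point stands at a barrier in free energy (low modes after Grimme, 1 atm) above the reactant at its lowest located minimum at ωB97M-V/def2-TZVP//B3LYP-D3(BJ)/def2-SVP in the gas phase that comes to 17.3 kcal/mol.

The other standard state has a barrier in free energy (low modes after Grimme, 1 M) above the reactant at its lowest located minimum at ωB97M-V/def2-TZVP//B3LYP-D3(BJ)/def2-SVP in the gas phase that comes to 17.3 kcal/mol.

Then the question of where the count starts. The path's own end is a starting point as well, with a barrier in electronic energy above the minimum at the reactant end of the path at ωB97M-V/def2-TZVP//B3LYP-D3(BJ)/def2-SVP in the gas phase that comes to 17.2 kcal/mol.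

Last, where the step leads.

The path ends with a 0.5 kcal/mol reaction energy in electronic energy between the minima at the two ends of the path at ωB97M-V/def2-TZVP//B3LYP-D3(BJ)/def2-SVP in the gas phase.

The calculation also has a -0.2 kcal/mol reaction energy in electronic energy between the minima at the two ends of the path at B3LYP-D3(BJ)/def2-SVP in the gas phase.

The relaxed molecules show a 0.4 kcal/mol reaction energy in electronic energy between the separate, relaxed molecules of the two sides at ωB97M-V/def2-TZVP//B3LYP-D3(BJ)/def2-SVP in the gas phase.

The blind forecast of 2.0 kcal/mol for the reaction energy in electronic energy between the separate, relaxed molecules of the two sides at ωB97M-V/def2-TZVP//B3LYP-D3(BJ)/def2-SVP in the gas phase came out 1.6 kcal/mol too high, which counts as a hit.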